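`CC(C)(C)OC(=O)[C:2]1=[CH:7][CH2:1][CH2:6]1`

Which of the bonds C1-C6, C1-C7, C2-C6 and C7-C2 have to be made and broken? Read them off the reaction as drawn: `CC(C)(C)OC(=O)[C:2]1=[CH:7][CH2:1][CH2:6]1>>CC(C)(C)OC(=O)[C:2]([CH:7]=[CH2:1])=[CH2:6]`. As drawn, from left to right, this step is an electrocyclic ring opening of a cyclobutene.

What are you looking at on the left? The reactant `CC(C)(C)OC(=O)[C:2]1=[CH:7][CH2:1][CH2:6]1` holds a ring of four carbon atoms: go round it and you meet C2, C7, C1 and C6, and then C2 again. C2 and C7 share the ring's double bond. C1 and C6 are the two methylene carbons of the ring, joined to each other by the single bond C1-C6. And what sits at the reacting atoms? C2 bears the ester group, a tert-butyl ester attached through its carbonyl carbon, and it bears no hydrogen. C7 bears one hydrogen, and C1 and C6 bear two hydrogens each. The ester group is the one substituent on the ring.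

Now, which bonds change? C1-C6 breaks, and that is the one bond lost; no bond forms between atoms that were apart in the reactant. The other three bonds stay in place and change their order: C1-C7 rises to a double bond, C2-C6 rises to a double bond, and C7-C2 drops to a single bond. No hydrogen moves, and the bonds within the ester group stay as drawn. What is new in the product `[CH2:1]=[CH:7][C:2](=[CH2:6])C(=O)OC(C)(C)C`? The ring is gone, and you have an open-chain diene whose two methylene ends are C1 and C6, with the ester group still on C2.

Counted from the reactant at its lowest located minimum: electronic energies, gas phase, geometries from B3LYP-D3(BJ)/def2-SVP throughout. This step's barrier is 35.1 kcal/mol at B3LYP/def2-SVP and 34.4 kcal/mol at B3LYP-D3(BJ)/def2-SVP: it moves by -0.7 kcal/mol. Of its class 208 steps are computed alike: for them that move has a median of -0.7 kcal/mol, and eight of ten lie between -1.0 kcal/mol and +0.1 kcal/mol: this step lies inside that span. For a next step of this class computed alike: add the class's median to the barrier at B3LYP/def2-SVP and allow for 0.8 kcal/mol: so near the sum came to the barrier at B3LYP-D3(BJ)/def2-SVP in eight of ten or more of these steps. For this step too the sum came within the allowance: 34.4 kcal/mol, 0.0 kcal/mol from its barrier at B3LYP-D3(BJ)/def2-SVP.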